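What can anyone know before a calculation? The forecaster had the drawn structures, the bonds that change and the question asked, and it had no number from the calculation. The step as drawn is this: `O=C(C)N(C)c1cc(ccc1)-n1cnc2c1nc(C)n[c:9]2[Cl:6].C[NH:3]C>>c12c(n(-c3cccc(N(C(C)=O)C)c3)cn1)nc(C)n[c:9]2[NH+:3](C)C.[Cl-:6]`. In kind, the step is an attack by a neutral amine at a chlorine-bearing heteroaryl carbon. On the left, C9 carries Cl6 and N3 carries one hydrogen. On the right, C9-N3 forms, C9-Cl6 breaks, N3 bears a formal positive charge and chloride stands apart.

Two things have to be known: how high the barrier is, and how long the two changing bonds are at the transition state. The forecaster reasoned that the ring nitrogens should strongly activate C9. It expected one concerted transition state with attack by N3 coupled to loss of Cl6. The forecaster argued that the hydrogen on N3 should lean toward the departing chlorine and relieve the charge separation. Chloride should leave only with this internal help, so the forecaster expected an advanced transition state. It expected C9-N3 to be well formed but clearly longer than an ordinary bond of its kind. It expected C9-Cl6 to be clearly stretched. The forecaster thought dimethylamine a good nucleophile and reasoned that attractive contact between the partners should offset part of the cost. The forecaster judged that the separated charges and the disturbed ring should still cost more than that contact repays.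

What can test all this? A neural network potential named OrbMol v2 supplied both geometries and energies. Gas-phase electronic energy is meant, measured from the separate molecules, save where noted.

How high is the climb, then? The calculation shows a barrier of 11.6 kcal/mol. The blind guess of 23.0 kcal/mol for the barrier lies 11.4 kcal/mol over the calculated value. The path began from one starting conformer.

The next thing to know is the geometry at the saddle point. The charges and the Wiberg bond orders come from GFN2-xTB. What yardstick serves for the new bond? The product side offers a C9-N3 distance of 1.49 Å at the product end, and the optimised saddle point shows C9-N3 at 1.83 Å in the transition state. The forecast of 1.72 Å for C9-N3 is 0.11 Å shorter than the calculated value. How much bond is there at that point? The answer is a C9-N3 bond order of 0.46.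

And the bond to chlorine? Its count in the same structure is a C9-Cl6 bond order of 0.89. As for its length, the reactant side has C9-Cl6 of length 1.72 Å at the start of the path, and the saddle point has a C9-Cl6 distance of 1.81 Å at the saddle point. The guess of 2.30 Å for C9-Cl6 is 0.49 Å longer than the calculated value. The potential was trained to match ωB97M-V/def2-TZVPD. A shift fitted to DFT on similar steps lowered the energy of the saddle point by three tenths of a kcal/mol.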